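Question: in the step `[H]/N=[C:4](/N)[NH:9][N:7]=[CH2:3]>>[H]/N=[C:4](/N)[N+:7](=[CH2:3])[NH-:9]`, which bonds change between the labelled atoms, what correction does the barrier carry, and what margin does a further step of the same sort need?

Answer: the reactant is an open chain in which C4 bears an imino group, an amino group and N9. N9 carries one hydrogen and a single bond to N7, and N7 carries a double bond to the methylene carbon C3 and no hydrogen. The reactant shows no formal charge. In this step, as in every member of its class, a carbon-nitrogen bond forms and a carbon-nitrogen bond breaks; the members are steps that start from one molecule, all from two public data sets and recomputed here. The class takes in which changing bonds share an atom and leaves out all else in a structure; in size the members go up to 9 non-hydrogen atoms.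

The bond that forms here is C4-N7, and the bond that breaks is N9-C4. N9 and N7 are neighbours in the chain, so C4 passes from one nitrogen of this pair to the other, with the imino and amino groups on it. In the product, C4 bears N7 in place of N9. N7 now bears C4, C3 and N9 and a formal positive charge, while N9, bonded to N7 and one hydrogen, bears a formal negative charge.

The two barriers are taken from the minimum at the reactant end of the path; one level serves throughout, B3LYP-D3(BJ)/def2-SVP, for geometries and harmonic frequencies too; free energies are for an ideal gas at 1 atm, 298.15 K; in this class one molecule passes through the saddle point. Three terms lead from the electronic barrier to the free energy of activation: zero-point energy, thermal enthalpy, and minus the temperature times the entropy, each as a change. In electronic energy the barrier is 72.8 kcal/mol, in free energy 69.6 kcal/mol: this step's correction comes to -3.2 kcal/mol. -0.2 kcal/mol is the entropy term by itself: translation and nearly all rotation of the single molecule carry through to the saddle point unchanged. In the 49 steps counted for this class the median correction is -1.8 kcal/mol, four in five from -3.2 kcal/mol to -1.0 kcal/mol; this step's correction lies at the lower end of that range. To estimate a further step of this class, take 1.8 kcal/mol off its electronic barrier and expect to be within 1.4 kcal/mol, as for at least four in five counted steps. Here: 72.8 kcal/mol less 1.8 kcal/mol leaves 71.0 kcal/mol, against 69.6 kcal/mol computed: 1.4 kcal/mol apart, inside the margin.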